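The question is which bonds change in the step `Cc1ccc([C:10](=[O:1])[CH:2]=[C:8]=[O:4])cc1.C[C:9](C(F)(F)F)=[O:6]>>Cc1ccc([C:10]2=[CH:2][C:8](=[O:4])[O:6][C@:9](C)(C(F)(F)F)[O:1]2)cc1`, and how high its barrier is.

O1-C9 and C8-O6 have to be made, and no pair of atoms comes apart. O1-C9 forms between the carbonyl oxygen of the aryl ketone and the carbonyl carbon of the trifluoromethyl ketone. C8-O6 forms between the central carbon of the ketene unit and the carbonyl oxygen of that same trifluoromethyl ketone. Reading along the aryl ketone, O1 is double-bonded to C10, C10 carries the para-methylphenyl group and is joined to C2, C2 bears one hydrogen and is double-bonded to C8, and C8 is double-bonded to O4. The chain O1, C10, C2, C8 offers two ends, and the trifluoromethyl ketone offers the two atoms of its carbonyl group, C9 and O6, so a six-membered ring closes through O1, C10, C2, C8, O6 and C9.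

The drawn bonds inside that ring have to be redistributed. C9-O6 drops to a single bond. O1-C10 and C2-C8 each drop to a single bond. C10-C2 rises to a double bond. C8-O4 is drawn as a double bond on both sides, and it stands outside the ring as the carbonyl group of the ring ester. Counting the double bonds among the labelled atoms gives four on the left and two on the right, and the two new single bonds make up the difference. The hydrogen stays on C2, so no proton moves, and neither side carries a formal charge. C9 ends with four single bonds, to O1, O6, the methyl group and the trifluoromethyl group, and it is drawn as a stereocentre. C10 keeps its para-methylphenyl group and now stands in the ring double-bonded to C2.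

Energies are electronic, at B3LYP-D3(BJ)/def2-SVP; the barrier is counted from the complex of the two partners; each number in a solvent rests on single points at the gas-phase geometries and is set against the gas phase; 0.5 kcal/mol or less counts as about the same. The calculation finds a barrier of 8.2 kcal/mol in the gas phase for this step. For acetonitrile, the conductor-like model raises the barrier by 0.6 kcal/mol; SMD raises it by 0.3 kcal/mol: the second counts as about the same as in the gas phase. For toluene, the conductor-like model raises the barrier by 0.4 kcal/mol; SMD raises it by 0.1 kcal/mol: both count as about the same as in the gas phase. In the conductor-like model the barrier comes out about the same in acetonitrile and in toluene: 0.2 kcal/mol apart. The charges are IAO charges.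

The labelled atoms are O1 and C10 of the aryl ketone's carbonyl group, C2, C8 and O4 of the ketene unit, and C9 and O6 of the trifluoromethyl ketone's carbonyl group; at them O1-C9 and C8-O6 form, O1-C10, C2-C8 and C9-O6 drop to single bonds, and C10-C2 rises to a double bond. At the transition state the labelled atoms bear about as much charge, signs aside, as at the reactant end of the path. In every 100 steps computed alike whose labelled atoms bear about as much charge, signs aside, at the transition state, acetonitrile in the conductor-like model lowers the barrier in 46, raises it in 18 and leaves it about the same in 36: this step belongs to the 18 with the higher barrier; in SMD acetonitrile leaves this step's barrier about the same.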